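`N/[CH:2]=[CH:6]\N[C@H:7](O)[CH:1]=O`

Start with the bonds to be made and broken, C7-C6, C1-C2 and C7-C1, and read them off the reaction as drawn: `N/[CH:2]=[CH:6]\N[C@H:7](O)[CH:1]=O>>N[C@H:2]([CH:1]=O)[C@H:6]1N[C@@H:7]1O`. Its class: steps of two public data sets, computed anew, in which bonds between the same elements form, break and change their order in the same pattern.

What do you have on the left? An open chain with no formal charge. At one end stands an amino group on C2, and C2 carries one hydrogen and a double bond to C6. C6 carries one hydrogen and a nitrogen. That nitrogen, with one hydrogen of its own, links C6 to C7. As drawn, the two nitrogens stand cis across C6-C2. And C7? It is a stereocentre with four different partners: that nitrogen, a hydroxyl group, one hydrogen and C1. C1 closes the chain as a formyl carbon, with its own hydrogen and a double bond to oxygen.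

Now take the changes one at a time. C7-C1 breaks and C1-C2 forms: the formyl group is bonded to C7 in the reactant and to C2 in the product. C7-C6 forms in the same step. C6-C2 drops to a single bond. How many atoms make up the ring at the saddle point? Four: the reacting atoms C1, C2, C6 and C7.

What is new in the product? A three-membered ring of C6, C7 and the nitrogen that already joined them, with the hydroxyl group on C7. Outside that ring, C2 now bears the formyl group beside its amino group, and C2, C6 and C7 are each drawn with a defined configuration.

Gas phase, electronic energies, barriers from the minimum at the reactant end of the path; the geometries come from B3LYP-D3(BJ)/def2-SVP. This step's barrier reads 74.9 kcal/mol at M06-2X/def2-TZVP and 76.4 kcal/mol at ωB97M-V/def2-TZVP, a move by +1.5 kcal/mol. For that change the class's median is +0.8 kcal/mol over 256 steps computed alike; eight of ten lie between -0.4 kcal/mol and +2.1 kcal/mol; this step lies inside that span. The barrier at M06-2X/def2-TZVP with the class's median added came within 1.3 kcal/mol of the barrier at ωB97M-V/def2-TZVP in eight of ten or more of these steps: allow for as much on a next step of the class. On this step itself 74.9 kcal/mol with the median added gives 75.7 kcal/mol, 0.7 kcal/mol from the 76.4 kcal/mol at ωB97M-V/def2-TZVP: within that allowance; without the median added the miss is 1.5 kcal/mol; this step is one of the 256 steps counted.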